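I begin with the groups on the reacting atoms in `COC[N:9]=[N+:8]=[N-:5].C/[CH:3]=[CH:1]/C1CCC1>>COC[N:9]1[N:8]=[N:5][C@@H:1](C2CCC2)[C@@H:3]1C`. N9 carries a methoxymethyl group. N8 stands between N9 and N5. N5 is the end nitrogen and carries no substituent. On the other partner, C3 bears a methyl group and C1 bears a cyclobutyl group. The double bond between them is trans as drawn.

As drawn, from left to right, this step is a 1,3-dipolar cycloaddition of an azide to an alkene.

Two bonds form, N9-C3 and N5-C1. C3-C1 drops to a single bond. N9-N8 drops to a single bond too. The product is a ring of five atoms. I commit to that picture of the bonds and move on.

How high should the barrier be? The forecaster reasoned that an alkene with only alkyl groups would be neither strongly electron-poor nor strongly electron-rich. The forecaster reasoned that such an alkene would react sluggishly because the frontier orbital gap would be large in both directions. It expected the barrier to be set mainly by the distortion needed to bend the azide and pyramidalize the two alkene carbons. It expected substituents on both carbons to raise that cost further.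

And the energy of the whole step? The forecaster reasoned that two strong sigma bonds would replace one pi bond and the weak end of the azide. It expected a clearly exothermic step, tempered by the cost of the ring and by the lost substitution on the alkene.

I need a number now. Unless something else is named, barriers are counted from the separated molecules and given in electronic energy, in the gas phase, at ωB97M-V/def2-TZVP//B3LYP-D3(BJ)/def2-SVP. The calculation gives a 20.4 kcal/mol barrier in electronic energy above the separated molecules at ωB97M-V/def2-TZVP//B3LYP-D3(BJ)/def2-SVP in the gas phase. The blind forecast of 24.0 kcal/mol for the barrier in electronic energy above the separated molecules at ωB97M-V/def2-TZVP//B3LYP-D3(BJ)/def2-SVP in the gas phase proved 3.6 kcal/mol too high.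

Where do I count from? I can start at the complex instead. That start gives a 23.7 kcal/mol barrier in electronic energy above the complex of the two partners at ωB97M-V/def2-TZVP//B3LYP-D3(BJ)/def2-SVP in the gas phase. I check the distance between the two zeros on the geometry's own level. Counted from the complex of the two partners the barrier in electronic energy at B3LYP-D3(BJ)/def2-SVP in the gas phase is 5.9 kcal/mol higher than counted from the separated molecules. One caution: in a basis of this size each partner borrows the other's basis functions once the two are close, which lowers the complex and the transition state by a few kcal/mol against the separated molecules (basis-set superposition).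

Now the method. I keep the geometries and change only the energy calculation. On the geometries optimised at B3LYP-D3(BJ)/def2-SVP, the saddle point's and those of the minima on both sides, the barrier in electronic energy above the separated molecules in the gas phase comes to 13.3 kcal/mol at B3LYP-D3(BJ)/def2-SVP, 18.1 kcal/mol at B3LYP-D3(BJ)/def2-TZVP, 19.5 kcal/mol at M06-2X/6-311+G(d,p), 17.6 kcal/mol at ωB97X-D/def2-SVP and 20.4 kcal/mol at ωB97M-V/def2-TZVP. I write the shifts down one at a time. From B3LYP-D3(BJ)/def2-SVP to B3LYP-D3(BJ)/def2-TZVP//B3LYP-D3(BJ)/def2-SVP the barrier, counted from the separated molecules, rises by 4.8 kcal/mol; both barriers are in electronic energy in the gas phase. Next, from B3LYP-D3(BJ)/def2-SVP to M06-2X/6-311+G(d,p)//B3LYP-D3(BJ)/def2-SVP the barrier, counted from the separated molecules, rises by 6.2 kcal/mol; both barriers are in electronic energy in the gas phase. Then, from B3LYP-D3(BJ)/def2-SVP to ωB97X-D/def2-SVP//B3LYP-D3(BJ)/def2-SVP the barrier, counted from the separated molecules, rises by 4.3 kcal/mol; both barriers are in electronic energy in the gas phase.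

Last I change the surroundings. I take the four continuum cases in turn. The barrier, counted from the separated molecules, moves by 0.7 kcal/mol on the way from the gas phase into a conductor-like polarizable continuum model of toluene, at B3LYP-D3(BJ)/def2-SVP, in electronic energy: the two values count as about the same. Next, the barrier, counted from the separated molecules, moves by 0.4 kcal/mol on the way from the gas phase into the SMD (solvation model based on density) continuum model of toluene, at B3LYP-D3(BJ)/def2-SVP, in electronic energy: the two values count as about the same. Then, the barrier, counted from the separated molecules, rises by 1.2 kcal/mol on the way from the gas phase into a conductor-like polarizable continuum model of acetonitrile, at B3LYP-D3(BJ)/def2-SVP, in electronic energy. Finally, the barrier, counted from the separated molecules, moves by 0.0 kcal/mol on the way from the gas phase into the SMD (solvation model based on density) continuum model of acetonitrile, at B3LYP-D3(BJ)/def2-SVP, in electronic energy: the two values count as about the same.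

Where does the step lead? The step shows a -25.2 kcal/mol reaction energy in electronic energy between the minima at the two ends of the path at B3LYP-D3(BJ)/def2-SVP in the gas phase. It has a -30.2 kcal/mol reaction energy in electronic energy between the minima at the two ends of the path at ωB97M-V/def2-TZVP//B3LYP-D3(BJ)/def2-SVP in the gas phase. It also has a -35.0 kcal/mol reaction energy in electronic energy between the separate, relaxed molecules of the two sides at ωB97M-V/def2-TZVP//B3LYP-D3(BJ)/def2-SVP in the gas phase. The blind forecast of -23.0 kcal/mol for the reaction energy in electronic energy between the separate, relaxed molecules of the two sides at ωB97M-V/def2-TZVP//B3LYP-D3(BJ)/def2-SVP in the gas phase proved 12.0 kcal/mol too high.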